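`C1C[C:4]1([CH:2]=[O:5])[CH:1]=[O:6]`

Two bonds have to break and one has to form. C2-H2 breaks and C4-C2 breaks, which frees the C2 formyl carbon from both of its single-bond partners, and O6-H2 forms, which places the hydrogen on the oxygen of the other aldehyde group. The reactant `C1C[C:4]1([CH:2]=[O:5])[CH:1]=[O:6]` carries both formyl groups on C4, a carbon of a three-membered ring. In the products, C2 and O5 leave as `[O+:5]#[C-:2]`, where C2-O5 rises to a triple bond as drawn. The remainder becomes `C1C[C:4]1=[CH:1][OH:6]`: O6-C1 drops to a single bond, and C1-C4 rises to a double bond that points out of the three-membered ring. At the saddle point five of the six named atoms form a ring, namely C4, C2, H2, O6 and C1; O5 stands outside it, and with it the changing bond C2-O5.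

The saddle point and the minima on both sides of it were optimised at B3LYP-D3(BJ)/def2-SVP in the gas phase, and each further level is a single point on those geometries. What is open is a matter of numbers. How high is the barrier for this hydrogen transfer with loss of `[C-]#[O+]`? What does each of the other levels give for the same saddle point? By how much does each of them differ from the geometry's own level? As a convention for what comes next, energies are given in electronic energy at B3LYP-D3(BJ)/def2-SVP in the gas phase, unless something else is named, and a barrier is counted from the minimum at the reactant end of the path.

For the barriers, on the geometries optimised at B3LYP-D3(BJ)/def2-SVP, the saddle point's and those of the minima on both sides, the barrier in electronic energy above the minimum at the reactant end of the path in the gas phase comes to 53.5 kcal/mol at B3LYP-D3(BJ)/def2-SVP, 53.2 kcal/mol at B3LYP/def2-SVP, 55.2 kcal/mol at M06-2X/def2-TZVP and 55.7 kcal/mol at ωB97M-V/def2-TZVP.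

The reaction energies are taken in the same order of levels. The geometry's own level yields a reaction energy of 28.5 kcal/mol in electronic energy between the minima at the two ends of the path at B3LYP-D3(BJ)/def2-SVP in the gas phase. With the dispersion term left out, the computed value is a reaction energy of 27.0 kcal/mol in electronic energy between the minima at the two ends of the path at B3LYP/def2-SVP//B3LYP-D3(BJ)/def2-SVP in the gas phase. Next comes a reaction energy of 22.0 kcal/mol in electronic energy between the minima at the two ends of the path at M06-2X/def2-TZVP//B3LYP-D3(BJ)/def2-SVP in the gas phase. The remaining level has a reaction energy of 22.8 kcal/mol in electronic energy between the minima at the two ends of the path at ωB97M-V/def2-TZVP//B3LYP-D3(BJ)/def2-SVP in the gas phase.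

Now the shifts of the barrier against the geometry's own level. As for the dispersion term, at B3LYP-D3(BJ)/def2-SVP, in electronic energy, the D3(BJ) dispersion term moves the barrier, counted from the minimum at the reactant end of the path, by 0.3 kcal/mol, which counts as about the same. In electronic energy in the gas phase, the change from B3LYP-D3(BJ)/def2-SVP to M06-2X/def2-TZVP//B3LYP-D3(BJ)/def2-SVP raises the barrier, counted from the minimum at the reactant end of the path, by 1.7 kcal/mol. In electronic energy in the gas phase, the change from B3LYP-D3(BJ)/def2-SVP to ωB97M-V/def2-TZVP//B3LYP-D3(BJ)/def2-SVP raises the barrier, counted from the minimum at the reactant end of the path, by 2.2 kcal/mol.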